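`CC(C)[N-:6]/[N+:7](C)=[N:2]/C.[CH:8]#[CH:1]`

How far is the barrier of this reaction between an azimine and an alkyne corrected, and what margin do I keep for a further reaction of its class?

Begin with the ring of atoms in which the bonds change: at the saddle point the reacting atoms N6, N7, N2, C8 and C1 form a ring of five atoms, and the reaction as drawn is `CC(C)[N-:6]/[N+:7](C)=[N:2]/C.[CH:8]#[CH:1]>>CC(C)[N:6]1[N:7](C)[N:2](C)[CH:8]=[CH:1]1`.

As drawn, from left to right, this step is a 1,3-dipolar cycloaddition of an azimine to an alkyne.

Take the azimine, `C/[N:2]=[N+:7](\C)[N-:6]C(C)C`. Its backbone is a chain of three nitrogens. N6 stands at one end, carries the formal negative charge and bears an isopropyl group. N7 stands in the middle, carries the formal positive charge and bears a methyl group. N2 stands at the other end and bears a methyl group as well. As drawn, N7 is joined to N2 by a double bond and to N6 by a single bond, and the two formal charges cancel, leaving a neutral molecule.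

The partner, `[CH:8]#[CH:1]`, is ethyne. C8 and C1 share a triple bond, and each of them bears one hydrogen.

The two end nitrogens of the chain are the atoms that take up the two carbons. Two bonds form, N2-C8 and N6-C1, one at each end of the chain and one at each end of the alkyne. N2-N7 drops to a single bond. C8-C1 drops from a triple bond to a double bond.

The product, `CC(C)[N:6]1[CH:1]=[CH:8][N:2](C)[N:7]1C`, is new in its ring, closed through N6, N7, N2, C8 and C1, and it carries no formal charges: N6 bears the isopropyl group, N7 and N2 a methyl group each, and C8 and C1 one hydrogen each.

In this class two molecules meet at the saddle point; level, geometries and harmonic frequencies: B3LYP-D3(BJ)/def2-SVP, gas phase; both barriers count from the separated molecules. Vibrations keep half a quantum each even at absolute zero: the zero-point energy; its change on the way to the saddle point goes into the barrier. This reaction's barrier: 23.3 kcal/mol in electronic energy, 24.4 kcal/mol with zero-point energy; the correction is +1.1 kcal/mol. Over 338 counted reactions of the class: a median of +1.0 kcal/mol, +0.7 kcal/mol to +1.3 kcal/mol for four in five. Among these reactions a correction of +1.0 kcal/mol brought the electronic barrier to the one with zero-point energy, within a margin of 0.3 kcal/mol, in at least four cases in five. For this reaction the sum is 24.3 kcal/mol, the computed barrier 24.4 kcal/mol: a gap of 0.1 kcal/mol, inside the margin.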